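`C[C:8]#[N+:1][CH2-:2].CC(C)[C:3]#[C:5]C>>CC(C)[C:3]1=[C:5](C)[C:8](C)=[N:1][CH2:2]1`

`[CH:8]#[N+:1][CH2-:2].CC(C)[C:3]#[C:5]C>>CC(C)[C:3]1=[C:5](C)[CH:8]=[N:1][CH2:2]1`

Each of the two reactions drawn here, read from left to right, is a 1,3-dipolar cycloaddition of a nitrile ylide to an alkyne.

What stays the same in the methyl member and the hydrogen member is the alkyne and the set of atoms that react. The alkyne carries an isopropyl group on C3 and a methyl group on C5, and a triple bond joins these two carbon atoms. The nitrile ylide is a chain of three atoms: C8 is triply bonded to N1, which bears the formal positive charge, and N1 is singly bonded to C2, a methylene end that bears the formal negative charge. Two bonds form, C8-C5 and C2-C3, and they join the ends of the chain to the two alkyne carbons. No bond breaks as drawn. C5-C3, a triple bond in the alkyne, is drawn as a double bond in the product. The one group that is changed stands on C8: a methyl group in the methyl member, a hydrogen atom in the hydrogen member. This group therefore sits directly on a reacting atom, at one end of the new bond C8-C5. Each product is a five-membered ring with one nitrogen atom and two double bonds, one carbon-nitrogen and one carbon-carbon. In that ring, C8 carries its methyl group or hydrogen atom, and C2 is a methylene group bonded to C3.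

One set of geometries, from B3LYP-D3(BJ)/def2-SVP, serves both levels; both members' barriers are counted from the separated molecules; two barriers that lie 1.0 kcal/mol or less apart count as too close to call; all barriers here are electronic energies in the gas phase.

The barriers at B3LYP-D3(BJ)/def2-SVP are 9.0 kcal/mol for the methyl member and 10.1 kcal/mol for the hydrogen member; the gap is 1.1 kcal/mol, and the lower barrier is the methyl member's.

At B3LYP-D3(BJ)/def2-TZVP one finds a barrier of 10.8 kcal/mol for the methyl member and of 11.7 kcal/mol for the hydrogen member: 0.9 kcal/mol apart, and so too close to call.

The methyl member's barrier moves by +1.8 kcal/mol from B3LYP-D3(BJ)/def2-SVP to B3LYP-D3(BJ)/def2-TZVP, the hydrogen member's by +1.6 kcal/mol; the gap, the hydrogen member's barrier less the methyl member's, goes from +1.1 kcal/mol to +0.9 kcal/mol: a move of 0.2 kcal/mol.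

For the 136 pairs counted in this class, which 153 reactions make up, barriers move by 1.6 kcal/mol in the median, gaps by 0.3 kcal/mol, each taken without its sign; in eight of ten pairs the gap moves by 0.6 kcal/mol at most; of the 99 pairs whose gap is called at B3LYP-D3(BJ)/def2-SVP, the order at B3LYP-D3(BJ)/def2-TZVP is the same in 87, the reverse in none and too close to call in 12; this pair is among those counted.

Should a further pair of this class come up, the gap at B3LYP-D3(BJ)/def2-TZVP is usually found within 0.6 kcal/mol of the gap at B3LYP-D3(BJ)/def2-SVP; against a gap's 0.3 kcal/mol, a barrier's own median move is 1.6 kcal/mol: twice as much or more; these numbers are on the change of level alone, not on how true either level is.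

Worked on this pair: a move of 0.2 kcal/mol, within the allowance of 0.6 kcal/mol; the order of the two is called at B3LYP-D3(BJ)/def2-SVP and too close to call at B3LYP-D3(BJ)/def2-TZVP.

How often such an estimate holds was counted on some computed cases of the class; for further cases it may hold less often.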